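The bonds that have to be made and broken are read from `[CH:8]#[N+:5][CH2-:9].C[C:7](C)=[CH2:3]>>C[C:7]1(C)[CH2:9][N:5]=[CH:8][CH2:3]1`. The step drawn here, read from left to right, is a 1,3-dipolar cycloaddition of a nitrile ylide to an alkene. Two bonds form, C8-C3 and C9-C7, and each of them joins one end of the ylide to one end of the alkene. Neither partner loses an atom, and no bond is cleaved outright. C3-C7 drops to a single bond, and the carbon-nitrogen triple bond of the ylide as drawn is a double bond in the product. The ylide `[CH:8]#[N+:5][CH2-:9]` is a chain of three heavy atoms. C8 bears one hydrogen and nothing else beyond its link to N5. N5 carries the formal positive charge and is joined to C9, a methylene carbon that carries the formal negative charge. Neither end of the ylide has a substituent. The alkene `[CH2:3]=[C:7](C)C` has two different ends as drawn: C3 is a terminal methylene carbon with two hydrogens, and C7 bears two methyl groups and no hydrogen. The labels give the pairing of the ends: C9, the methylene end of the ylide, meets C7, the carbon with the two methyl groups, and C8, the end with one hydrogen, meets C3. The product `C[C:7]1(C)[CH2:3][CH:8]=[N:5][CH2:9]1` is a neutral molecule with a new five-membered ring of four carbons and one nitrogen. In it C7 is a quaternary carbon, holding both methyl groups between C3 and C9, and C8 keeps its one hydrogen as the carbon of a ring imine. Counted from the separated molecules: electronic energies, gas phase, geometries from B3LYP-D3(BJ)/def2-SVP throughout. 8.6 kcal/mol at B3LYP-D3(BJ)/def2-SVP, 10.3 kcal/mol at B3LYP-D3(BJ)/def2-TZVP: this step's barrier moves by +1.7 kcal/mol between the two. Over 104 steps of the class, computed alike, that change has a median of +1.8 kcal/mol; its middle eight tenths run from +1.4 kcal/mol to +2.2 kcal/mol: this step lies inside that span. A next step of this class computed alike: its barrier at B3LYP-D3(BJ)/def2-SVP plus the class's median, give or take 0.4 kcal/mol, is what to expect at B3LYP-D3(BJ)/def2-TZVP: it held in eight of ten or more of these steps. For this step the sum is 10.4 kcal/mol and the barrier at B3LYP-D3(BJ)/def2-TZVP 10.3 kcal/mol: 0.1 kcal/mol apart, within the allowance; with nothing added the two barriers lie 1.7 kcal/mol apart; this step is one of the 104 steps counted.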